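`C/[CH:2]=[S+:6]/[O-:5].FC(F)(F)[C:9]1=[CH:1]CCCC1`

Two new bonds have to be made on our board, C2-C1 and O5-C9, in the step `C/[CH:2]=[S+:6]/[O-:5].FC(F)(F)[C:9]1=[CH:1]CCCC1>>C[C@H:2]1[S:6][O:5][C@:9]2(C(F)(F)F)CCCC[C@H:1]12`. Nothing is drawn as breaking outright. C1-C9 drops to a single bond, and C2-S6 drops to a single bond as well. S6-O5 is drawn as a single bond on both sides.

Let us take the partners one at a time. In `C/[CH:2]=[S+:6]/[O-:5]` we have a chain of three atoms, C2, S6 and O5. C2 carries a methyl group and one hydrogen, S6 is drawn with a formal plus charge and a double bond to C2, and O5 is drawn with a formal minus charge. Then comes `FC(F)(F)[C:9]1=[CH:1]CCCC1`, a ring of six carbons with a trifluoromethyl group on it. That group stands on C9, and the double bond joins C9 to C1, which carries one hydrogen.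

On the right of the arrow, `C[C@H:2]1[S:6][O:5][C@:9]2(C(F)(F)F)CCCC[C@H:1]12` holds a new ring of five atoms fused to the ring of six. Going round the new ring we meet C2, S6, O5, C9 and C1. C2 still carries its methyl group, and C9 still carries its trifluoromethyl group.

As drawn, from left to right, this step is a 1,3-dipolar cycloaddition of a sulfine (a thiocarbonyl oxide) to an alkene. The group on the reacting carbon of the ring sits under the dipole's middle atom, and the ring that holds the reacting double bond points away from that atom.

Now we want energies and bond orders along the path. Energies are given in electronic energy at B3LYP-D3(BJ)/def2-SVP in the gas phase, unless something else is named, and a barrier is counted from the complex of the two partners. Charges are IAO charges and bond orders are Wiberg bond orders in the IAO basis.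

We start by looking at the pair C2 and C1 and the pair O5 and C9. At 3% of the stretch of the path in which the bonds change the electronic energy at B3LYP-D3(BJ)/def2-SVP in the gas phase is 9.3 kcal/mol above the complex of the two partners, with C2-C1 at 2.71 Å (bond order 0.06), O5-C9 at 2.57 Å (0.05).

Now for the saddle point. Where does the transition state lie? The transition state comes at 48% of the stretch of the path in which the bonds change. How far have the two forming bonds come there? The two forming bonds have made 37% of their change in bond order at the transition state, on average: by that measure (under 40% early, over 60% late) it is early; where it lies on the way, in per cent of the stretch, is another measure. Seen along the path, along the path the bonds change in one stage.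

How high is the transition state? The climb comes out as a 19.1 kcal/mol barrier in electronic energy above the complex of the two partners at B3LYP-D3(BJ)/def2-SVP in the gas phase, set beside a 26.9 kcal/mol barrier in electronic energy above the complex of the two partners at ωB97M-V/def2-TZVP//B3LYP-D3(BJ)/def2-SVP in the gas phase.

What lengths and bond orders do C2-C1 and O5-C9 have at the next point of the path? At 49% of the stretch of the path in which the bonds change the electronic energy at B3LYP-D3(BJ)/def2-SVP in the gas phase is 19.2 kcal/mol above the complex of the two partners, with C2-C1 at 2.18 Å (bond order 0.43), O5-C9 at 2.14 Å (0.32).

At 49% of that stretch the path is not yet at its end: the energy there lies 52.0 kcal/mol above the minimum at the product end of the path. Over the whole path the calculation has a reaction energy in electronic energy between the minima at the two ends of the path at B3LYP-D3(BJ)/def2-SVP in the gas phase that comes to -32.8 kcal/mol. The def2-SVP basis is too small for the bonds of oxidised sulfur. On the same geometries the more reliable ωB97M-V/def2-TZVP gives this step a reaction energy of -28.4 kcal/mol.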